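Which bonds change in the step `COC(=O)[C:5]([C:6](C(F)F)=[CH2:7])=[N+:2]=[N-:4]>>COC(=O)[C:5]1=[C:6](C(F)F)[CH2:7][N:4]=[N:2]1`, and how high is its barrier? C5, the carbon of the diazo unit, carries the methyl ester group and is bound to N2, and N4 is the terminal nitrogen of that unit, with the formal positive charge on N2 and the formal negative charge on N4. The neighbour of C5 is C6, which carries the difluoromethyl group and is doubly bound to the methylene carbon C7. The step drawn here, read from left to right, is a 1,5-electrocyclisation of a vinyldiazo compound to a 3H-pyrazole. In the reactant the chain of N4, N2, C5, C6 and C7 is open, with N4 and C7 at its two ends. The new bond C7-N4 forms between these ends and closes a five-membered ring of C5, C6, C7, N4 and N2. C7-C6 and C5-N2 drop to single bonds, and C6-C5 rises to a double bond. In the product the formal charges are gone, and the methylene carbon C7 stands in the ring as its saturated centre. Both barriers are electronic energies in the gas phase, counted from the reactant at its lowest located minimum, on geometries from B3LYP-D3(BJ)/def2-SVP. 30.3 kcal/mol at B3LYP/def2-SVP, 30.2 kcal/mol at B3LYP-D3(BJ)/def2-SVP: this step's barrier moves by -0.1 kcal/mol between the two. Over 65 steps of the class, computed alike, that change has a median of -0.3 kcal/mol; its middle eight tenths run from -0.7 kcal/mol to -0.1 kcal/mol: this step lies at the upper edge of that span. In the median the class hardly moves, by -0.3 kcal/mol: what matters is the allowance; for a next step computed alike expect the barrier at B3LYP-D3(BJ)/def2-SVP within 0.4 kcal/mol of its barrier at B3LYP/def2-SVP plus the class's median: in the class itself that held for eight of ten or more of the steps. Two distances for this step: 0.1 kcal/mol between its barriers at B3LYP/def2-SVP and at B3LYP-D3(BJ)/def2-SVP as they stand, 0.2 kcal/mol once the median is added (30.0 kcal/mol): the latter is within the allowance; on this step the median added makes the miss larger, not smaller. This step is one of the 65 steps counted.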